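Look at what the drawing puts on and next to the reacting atoms in `COC(=O)[C:9]1=[C:5](C2OCCO2)[N:2](C)[C:1](=[O:6])[C:8]1=O>>COC(=O)[C:9](/[C:5](C1OCCO1)=[N:2]/C)=[C:8]=O.[C-:1]#[O+:6]`: a methyl group on N2, the carbonyl oxygen O6 on C1, another carbonyl oxygen on C8, a methyl ester on C9, and on C5 a dioxolane ring, joined through the carbon between its two oxygens. As drawn, from left to right, this step is a loss of carbon monoxide from a pyrrole-2,3-dione to an imidoylketene.

What do you have on the left? One molecule, `COC(=O)[C:9]1=[C:5](C2OCCO2)[N:2](C)[C:1](=[O:6])[C:8]1=O`, built on a five-membered ring of four carbons and one nitrogen. Walk round it and you meet N2, C1, C8, C9 and C5, with C5 joined back to N2 and a double bond between C9 and C5. C1 and C8 are neighbouring carbonyl carbons.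

And on the right? Two molecules: `C/[N:2]=[C:5](/[C:9](=[C:8]=O)C(=O)OC)C1OCCO1`, an open chain, and `[C-:1]#[O+:6]`, carbon monoxide, made of C1 and O6 alone. Which bonds are gone? N2-C1 breaks and C1-C8 breaks. Which bonds are new? No two atoms that stood apart on the left are joined on the right; what you find instead are multiple bonds between old neighbours. N2-C5 rises to a double bond, the imine of the chain. C8-C9 rises to a double bond, and C8 now carries double bonds to both C9 and its oxygen: that is the ketene end. C9-C5 drops to a single bond, linking the ketene end to the imine carbon. C1-O6, drawn double on the left, is drawn triple on the right, with a formal minus charge on C1 and a formal plus charge on O6.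

All energies are electronic energies in the gas phase; by reaction energy is meant the difference between the separate, relaxed molecules of the two sides; both levels are run on one set of geometries, from B3LYP-D3(BJ)/def2-SVP. From B3LYP-D3(BJ)/def2-SVP to ωB97M-V/def2-TZVP this step's reaction energy goes from 41.5 kcal/mol to 30.6 kcal/mol: a shift of -10.9 kcal/mol. Over 226 counted steps of this class, the shift has its median at -10.5 kcal/mol; -11.2 kcal/mol to -9.6 kcal/mol holds eight of ten; this step, one of those counted, lies inside that span. With a further step of this class in hand, take 10.5 kcal/mol off its reaction energy at B3LYP-D3(BJ)/def2-SVP to estimate the one at ωB97M-V/def2-TZVP, allowing 0.9 kcal/mol (how far that span reaches from its median); what the margin covers is the shift's spread among the counted steps, not the error of either level. This step by the rule: 41.5 kcal/mol less 10.5 kcal/mol comes to 31.0 kcal/mol; the value computed at ωB97M-V/def2-TZVP is 30.6 kcal/mol; the two values lie 0.4 kcal/mol apart, inside the margin.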